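Let us start with what is drawn on the board, `CC(C)(C)O[C@:1]1(C)[CH:2]=[CH:5][CH2:4]1` and `C[C@:1]1([N+](=O)[O-])[CH:2]=[CH:5][CH2:4]1`. Each molecule is a four-membered ring holding one double bond. C1 carries a methyl group and the group we vary, tert-butoxy in one member and nitro in the other. C2 and C5 are the two alkene carbons, and C4 is the ring methylene, bonded back to C1. Reading across to the products, C1-C4 breaks, C1-C2 rises to a double bond, C5-C4 rises to a double bond, and C2-C5 drops to a single bond. The one change sits directly on C1, an atom that loses a bond.

From the structures one would expect a great deal to hang on the varied group. The forecaster pictured the same ring opening in both members, with the methyl group turning inward and the varied group turning outward at C1. It reasoned that an outward tert-butoxy oxygen would feed a lone pair into the antibonding orbital of the breaking bond. It thought that a nitro group forced outward would miss that stabilization and might even destabilize the transition state. The forecaster concluded that the tert-butoxy member would open more easily and guessed a size for the gap.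

Barriers are counted from the reactant at its lowest located minimum; unless something else is named they are given in electronic energy, in the gas phase, at ωB97M-V/def2-TZVP//B3LYP-D3(BJ)/def2-SVP. On the direction, the blind forecast that the tert-butoxy member would have the lower barrier holds: the barrier in electronic energy above the reactant at its lowest located minimum at ωB97M-V/def2-TZVP//B3LYP-D3(BJ)/def2-SVP in the gas phase for the nitro member, 39.7 kcal/mol, is higher than that for the tert-butoxy member, 28.7 kcal/mol. The blind forecast of 10.0 kcal/mol for the gap by which the tert-butoxy member would lie below the other, both barriers taken in electronic energy above the reactant at its lowest located minimum at ωB97M-V/def2-TZVP//B3LYP-D3(BJ)/def2-SVP in the gas phase, came out 1.0 kcal/mol too small, which counts as a hit. Going from one member to the other, the barrier in electronic energy above the reactant at its lowest located minimum at ωB97M-V/def2-TZVP//B3LYP-D3(BJ)/def2-SVP in the gas phase of the nitro member lies 11.0 kcal/mol above that of the tert-butoxy member. From the geometry calculations themselves, the barrier in electronic energy above the reactant at its lowest located minimum at B3LYP-D3(BJ)/def2-SVP in the gas phase for the tert-butoxy member, 24.6 kcal/mol, is lower than that for the nitro member, 35.2 kcal/mol.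

Now we look at the two transition states, one member beside the other. By bond order is meant the Wiberg bond order in the IAO basis, by charge the IAO charge, at B3LYP-D3(BJ)/def2-SVP. The bond to ask about is C1-C4, the one that breaks at the carbon bearing the varied group. Across the pair, the share of its change in bond order that C1-C4 has made at the transition state of the tert-butoxy member, 50%, and that at the transition state of the nitro member, 48%, are about the same. For the position along the path, the transition state is central in both members. The step then ends in the open dienes `C=C/C=C(\C)OC(C)(C)C` and `C=C/C=C(\C)[N+](=O)[O-]`. For the whole step, the reaction energy in electronic energy between the separate, relaxed molecules of the two sides at ωB97M-V/def2-TZVP//B3LYP-D3(BJ)/def2-SVP in the gas phase for the tert-butoxy member, -12.8 kcal/mol, is lower than that for the nitro member, -8.2 kcal/mol.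

Now the charges, beginning at C1, where the varied group stands. There, the charge on C1 at the transition state of the nitro member, 0.07 e, is more negative than that at the transition state of the tert-butoxy member, 0.24 e. At the other end of the breaking bond, the charge on C4 at the transition state of the nitro member, -0.22 e, is more positive than that at the transition state of the tert-butoxy member, -0.33 e. Does the charge on C4 at the transition state go along with the barrier in this pair?

In this pair the lower barrier in electronic energy above the reactant at its lowest located minimum at ωB97M-V/def2-TZVP//B3LYP-D3(BJ)/def2-SVP in the gas phase goes with the more negative charge on C4 at the transition state.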